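Which bonds have to be made and broken to turn the two molecules on the left into the one on the right in `O=c1o[cH:9][cH:7][cH:5][c:8]1F.COc1ccc([C:1]#[CH:4])cc1>>COc1ccc([C:1]2=[CH:4][C@H:9]3OC(=O)[C@:8]2(F)[CH:5]=[CH:7]3)cc1`?

Two bonds have to be made, C8-C1 and C9-C4. As drawn, from left to right, this step is a Diels-Alder reaction of a 2-pyrone with an alkyne.

Let us take the molecules in turn. The pyrone is a six-membered ring of five carbons and one oxygen, and it is a lactone: the carbonyl carbon is bonded to the ring oxygen on one side and to C8 on the other. C8 carries the fluorine. C9 carries a hydrogen and is bonded to the ring oxygen. These two carbons are the ends of the run C8, C5, C7, C9, which is drawn with double bonds at C8-C5 and C7-C9 and a single bond at C5-C7. The alkyne is terminal: C1 bears a phenyl ring with a methoxy group in the para position, and C4 bears a hydrogen.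

No bond is drawn as breaking outright; the other changes are changes of bond order. C8-C5 drops to a single bond, C7-C9 drops to a single bond, and C5-C7 rises to a double bond. C1-C4, a triple bond in the alkyne, is a double bond in the product. There C8 has single bonds to fluorine, the carbonyl carbon, C5 and C1, and C9 has single bonds to hydrogen, the ring oxygen, C7 and C4. These two carbons are the bridgeheads of a bicyclic lactone, joined by three bridges of two atoms each: C1-C4, C5-C7 and the ester link.

One level serves throughout, B3LYP-D3(BJ)/def2-SVP, and the energies are electronic; the structures are the gas-phase ones throughout, and a solvent model is laid on them in single-point calculations; each barrier stands above the separated molecules. In the gas phase this step's barrier is 13.7 kcal/mol; in a conductor-like polarizable continuum model of acetonitrile it is 14.8 kcal/mol, a shift of +1.1 kcal/mol with the change of medium. Taking the 389 counted steps of the class together, the median of the shifts is +1.3 kcal/mol, and +0.4 kcal/mol to +2.2 kcal/mol is the span of eight in ten; this step is one of the counted; it lies within that span. Where a further step of this class comes in, its barrier in the gas phase plus 1.3 kcal/mol stands for the one in the conductor-like model of acetonitrile; the margin on that is 0.9 kcal/mol (so far does the span reach from its median); such a margin leaves the continuum model's own error aside; the margin of this class is larger than half of its median shift (0.9 kcal/mol against 1.3 kcal/mol): in eight of ten counted steps the barrier shifts the same way, by +0.4 kcal/mol at one end and +2.2 kcal/mol at the other. Worked through for this step, 13.7 kcal/mol plus 1.3 kcal/mol equals 15.0 kcal/mol; computed in the conductor-like model of acetonitrile, the barrier is 14.8 kcal/mol, and that leaves 0.2 kcal/mol, inside the margin; had nothing been added, 1.1 kcal/mol would lie between the two. On the same geometries the more reliable ωB97M-V/def2-TZVP gives this step a gas-phase barrier of 20.7 kcal/mol.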